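In `COC(=O)[CH:9]=[N+:8]=[N-:5].C[N:3]=[CH2:4]>>COC(=O)[C@@H:9]1[N:8]=[N:5][N:3](C)[CH2:4]1`, the bonds to be made are C9-C4 and N5-N3, and the double bonds to be given up are C9-N8 and C4-N3. As drawn, from left to right, this step is a 1,3-dipolar cycloaddition of a diazo compound to an imine.

What does each molecule bring? The diazo compound `COC(=O)[CH:9]=[N+:8]=[N-:5]` has a chain of three atoms: C9, N8 and N5. C9 carries one hydrogen and a methyl ester group, N8 bears the formal plus charge, and N5, at the open end of the chain, bears the formal minus charge. The imine `[CH2:4]=[N:3]C` has its double bond between C4, a methylene end with two hydrogens, and N3, which carries a methyl group.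

Which end meets which? C9, the carbon with the ester group, meets C4, the methylene end of the imine. N5, the open end of the chain, meets N3, the nitrogen with the methyl group. At the saddle point the reacting atoms form a ring of five atoms, and the ester carbonyl group is s-trans to the C9-N8 double bond.

What becomes of the double bonds? C9-N8 drops to a single bond, and C4-N3 drops to a single bond. N8-N5 is drawn as a double bond on both sides of the arrow.

What is new in the product? The new bonds C9-C4 and N5-N3 close a five-membered ring in `COC(=O)[C@H:9]1[CH2:4][N:3](C)[N:5]=[N:8]1`. C9 keeps its ester group and its hydrogen and is a stereocentre as drawn, N3 now has three single bonds, and the formal charges on N8 and N5 are gone.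

Gas phase, electronic energies, barriers from the separated molecules; the geometries come from B3LYP-D3(BJ)/def2-SVP. This step's barrier is 18.2 kcal/mol at B3LYP-D3(BJ)/def2-SVP and 21.7 kcal/mol at ωB97M-V/def2-TZVP: it moves by +3.5 kcal/mol. In its class, 46 steps computed alike, the same change comes to +3.2 kcal/mol in the median and to between +1.9 kcal/mol and +4.0 kcal/mol in eight of ten: this step lies inside that span. A next step of this class computed alike: its barrier at B3LYP-D3(BJ)/def2-SVP plus the class's median, give or take 1.3 kcal/mol, is what to expect at ωB97M-V/def2-TZVP: it held in eight of ten or more of these steps. This step's own sum, 21.4 kcal/mol, misses its barrier at ωB97M-V/def2-TZVP by 0.3 kcal/mol: within the allowance; without the median added the miss is 3.5 kcal/mol; this step is itself among the 46 steps counted.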